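What sits on the reacting atoms? Read it off the reaction as drawn, `N#Cc1ccc([C:6](=[O:9])[N-:5][N+:1]#[C:3]c2ccccc2)cc1>>N#Cc1ccc(-[c:6]2[o:9][c:3](-c3ccccc3)[n:1][n:5]2)cc1`: C3 carries a phenyl ring, and C6 carries a para-cyanophenyl ring. The step drawn here, read from left to right, is a ring closure of an N-acyl nitrile imine to a 1,3,4-oxadiazole.

Take the left side with me. The reactant is one open-chain molecule, and its reacting atoms run in a line: O9, C6, N5, N1, C3. C6 is a carbonyl carbon, doubly bonded to O9 and singly bonded to N5. N5 bears a formal negative charge and is bonded to N1. N1 bears a formal positive charge and is triply bonded to C3. Which atoms stand at the two ends of that line? O9 at one end and C3 at the other.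

And the right side? The product is an oxadiazole, a five-membered ring built from exactly those five atoms. O9 now sits between the two ring carbons, and the two nitrogens are neighbours on the opposite side of the ring. Neither nitrogen carries a formal charge here, and the product as a whole is drawn with none.

What is new? One bond forms, C3-O9, and it closes the ring. No bond breaks outright; the remaining changes are changes of bond order. Write the ring with alternating single and double bonds and you can read them off. C6-O9 drops to a single bond. N5-C6 rises to a double bond. C3-N1, triple on the left, is a double bond on the right.

A reaction energy is the difference between the reactant and the product, each at its lowest located minimum; all energies are electronic energies in the gas phase; the geometries come from B3LYP-D3(BJ)/def2-SVP and stay the same at both levels. The reaction energy of this step is -30.2 kcal/mol at B3LYP/def2-SVP, -31.1 kcal/mol at B3LYP-D3(BJ)/def2-SVP; the shift is -0.9 kcal/mol. In this class, with 134 steps counted, the shift has its median at -0.9 kcal/mol; -1.0 kcal/mol to -0.5 kcal/mol holds eight of ten; among those counted, this step lies inside that span. Given a further step of the class, the estimate of the reaction energy at B3LYP-D3(BJ)/def2-SVP is the value at B3LYP/def2-SVP less 0.9 kcal/mol, with a margin of 0.4 kcal/mol, as far as that span reaches from the median; such a margin covers the move from one level to the other and says nothing of the error left at the second. Worked on this step, -30.2 kcal/mol less 0.9 kcal/mol makes -31.1 kcal/mol: the value at B3LYP-D3(BJ)/def2-SVP, to the tenth. For steps of this kind the more reliable ωB97M-V/def2-TZVP puts the reaction energy about 9 kcal/mol lower than B3LYP-D3(BJ)/def2-SVP does, which would make it about -40 kcal/mol for this step.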